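Two bonds have to be broken in the reaction `C[C@H:3]1[CH:7]=[CH:2][CH2:6][O:9][S@@:8]1=O>>C/[CH:3]=[CH:7]\[CH:2]=[CH2:6].O=[S:8]=[O:9]`: C3-S8 and C6-O9. As drawn, from left to right, this step is a retro-hetero-Diels-Alder loss of sulfur dioxide from a sultine to a diene. The reactant is a six-membered ring running C3, C7, C2, C6, O9, S8 and back to C3, with a double bond between C7 and C2. C3 is a stereocentre bearing a methyl group and one hydrogen; C6 is a methylene carbon bonded to the ring oxygen O9; S8 is a stereocentre bearing, beside O9 and C3, a doubly bonded oxygen outside the ring. No bond joins two atoms that were apart in the reactant: the ring parts into two molecules. C3-C7 and C2-C6 each rise to a double bond, C7-C2 drops to a single bond, and O9-S8 rises to a double bond. The new diene has a cis double bond at C3, which bears the methyl group, and a methylene end at C6; the sulfur of sulfur dioxide carries two doubly bonded oxygens. The two barriers are taken from the reactant at its lowest located minimum; one level serves throughout, B3LYP-D3(BJ)/def2-SVP, for geometries and harmonic frequencies too; free energies are for an ideal gas at 1 atm, 298.15 K; in this class one molecule passes through the saddle point. The transition state computed for this step is the endo one. To reach a free energy of activation the electronic barrier is corrected for zero-point energy, for thermal enthalpy and, through minus the temperature times its change, for entropy. A correction of -2.3 kcal/mol leads from this step's barrier of 25.0 kcal/mol in electronic energy to 22.7 kcal/mol in free energy. The entropy term alone comes to -0.8 kcal/mol: a single molecule keeps its translation and nearly all its rotation on the way to the saddle point. Counted over 324 of the class's steps, the correction has a median of -1.9 kcal/mol; the middle four fifths reach from -2.3 kcal/mol to -1.2 kcal/mol; the step told here lies at the lower end of that range. An estimate for a further step of the class: its electronic barrier with 1.9 kcal/mol taken off, give or take 0.7 kcal/mol; at least four counted steps in five bear that out. What the median correction gives here, 23.1 kcal/mol, misses the computed 22.7 kcal/mol by 0.4 kcal/mol: inside the margin.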